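How do I read this step from its structures, and what does its barrier tell me about a next step of the same class?

Begin with the groups around the reacting atoms in the drawing: `C[N+:9](C)([O-:4])[CH2:3]/[CH:6]=[CH:8]/c1ccccc1Cl>>C[N:9](C)[O:4][C@H:8](c1ccccc1Cl)[CH:6]=[CH2:3]`. As drawn, from left to right, this step is a [2,3]-Meisenheimer rearrangement of an allylic amine oxide. In the reactant, N9 carries two methyl groups and a formal positive charge, and O4, bonded to it, carries a formal negative charge. N9 is also joined to C3, a methylene carbon, and C3 is joined to C6. C6 and C8 share the double bond, and each of them bears one hydrogen. C8 also bears the ortho-chlorophenyl group. O4 and C8 are unbonded in the reactant, and C8-O4 forms. C3-N9 breaks. C6-C3 rises to a double bond, and C8-C6 drops to a single bond. The product has no formal charges: C8 is now a stereocentre bearing O4 and a terminal vinyl group made of C6 and C3, and O4 links C8 to a neutral N9.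

The geometries come from B3LYP-D3(BJ)/def2-SVP; the barriers, electronic energies in the gas phase, count from the reactant at its lowest located minimum. At M06-2X/def2-TZVP this step's barrier is 22.6 kcal/mol, at ωB97M-V/def2-TZVP 20.5 kcal/mol: a move by -2.1 kcal/mol. In its class, 33 steps computed alike, the same change comes to -1.5 kcal/mol in the median and to between -1.9 kcal/mol and +0.2 kcal/mol in eight of ten: this step lies under the lower end of that span. A median move of -1.5 kcal/mol is less than the scatter around it: the allowance counts for more than the median; for a next step of this class computed alike, add the class's median to its barrier at M06-2X/def2-TZVP and allow 1.7 kcal/mol either way for the barrier at ωB97M-V/def2-TZVP: eight of ten or more of the counted steps lay inside. This step's own barriers, 22.6 kcal/mol at M06-2X/def2-TZVP and 20.5 kcal/mol at ωB97M-V/def2-TZVP, differ by 2.1 kcal/mol; adding the median gives 21.1 kcal/mol and leaves 0.6 kcal/mol: within the allowance; the allowance is the greater distance from the median to an end of the span, so a step past the end nearer the median may still lie within it. This step belongs to the 33 steps counted.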